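`[H]/N=[C:5](/N)[N:1](C)/[N:3]=[CH:9]/C`

Note to self: read the groups off the drawing before anything else. C5 carries an amino group and an imine nitrogen with its hydrogen, and its third neighbour is N1. N1 bears a methyl group and is bonded to N3. N3 is double-bonded to C9, and C9 has a methyl group and one hydrogen. The reaction as drawn: `[H]/N=[C:5](/N)[N:1](C)/[N:3]=[CH:9]/C>>[H]/N=[C:5](N)\[N+:3](=[CH:9]/C)[N-:1]C`. C5-N3 forms and N1-C5 breaks, and C5 goes from N1 over to the adjacent N3. The right-hand side is drawn with a positive formal charge on N3 and a negative one on N1. The left-hand side has no formal charges.

The forecaster reasoned that a product with its negative charge on N1 should lie above the neutral reactant. It concluded that this should push the transition state late. The forecaster pictured a bridged arrangement of three atoms, C5, N1 and N3. The lone pair on N3 would reach toward C5 with C5 still bound to N1. N1 would let go only once the bridge was in place. The forecaster argued that the two other nitrogens on C5 should ease the cost of this bridge. C5-N3 was expected to change before N1-C5. The forecaster expected two stages along the path, one building the bridge and one releasing N1. It reasoned that the charge-separated product and the three-membered bridge should both add to the barrier.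

Now the calculation, starting with its conventions: barriers are counted from the minimum at the reactant end of the path; unless something else is named they are given in electronic energy, in the gas phase, at B3LYP-D3(BJ)/def2-SVP. Bond orders are Wiberg bond orders in the IAO basis.

Watch C5, N1 and N3 on the climb: at 24% of the stretch of the path in which the bonds change the electronic energy at B3LYP-D3(BJ)/def2-SVP in the gas phase is 28.4 kcal/mol above the minimum at the reactant end of the path, with C5-N3 at 2.08 Å (bond order 0.04), N1-C5 at 1.50 Å (0.91).

Where does the transition state lie? The transition state lies at 73% of the stretch of the path in which the bonds change. The climb to this saddle point comes out as a barrier in electronic energy above the minimum at the reactant end of the path at B3LYP-D3(BJ)/def2-SVP in the gas phase that comes to 68.8 kcal/mol. Beside it stands a barrier in electronic energy above the minimum at the reactant end of the path at ωB97M-V/def2-TZVP//B3LYP-D3(BJ)/def2-SVP in the gas phase that comes to 67.7 kcal/mol. For the height, the blind forecast of 41.0 kcal/mol for the barrier in electronic energy above the minimum at the reactant end of the path at B3LYP-D3(BJ)/def2-SVP in the gas phase came out 27.8 kcal/mol too low. The blind forecast that the transition state would be late holds: judged by how far the bond changes have come, the transition state is late. On the shape of the profile, the forecast that the path would run in two stages does not hold: the path has a single stage. The sequence of C5-N3 and N1-C5: the forecast that C5-N3 would change before N1-C5 along the path stays open: the calculation does not settle it.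

Back on the path, look at C5 between N1 and N3 once more: at 74% of the stretch of the path in which the bonds change the electronic energy at B3LYP-D3(BJ)/def2-SVP in the gas phase is 68.7 kcal/mol above the minimum at the reactant end of the path, with C5-N3 at 1.62 Å (bond order 0.62), N1-C5 at 1.84 Å (0.42).

At 74% of that stretch the path is not yet at its end: the energy there lies 37.9 kcal/mol above the minimum at the product end of the path. The calculation gives a reaction energy in electronic energy between the minima at the two ends of the path at B3LYP-D3(BJ)/def2-SVP in the gas phase that comes to 30.8 kcal/mol.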